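`c1ccc([C:9]#[N+:3][CH2-:8])cc1.CS[C:1]#[CH:2]>>CS[C:1]1=[CH:2][CH2:8][N:3]=[C:9]1c1ccccc1` is the phenyl member, and `CC(C)(C)[C:9]#[N+:3][CH2-:8].CS[C:1]#[CH:2]>>CS[C:1]1=[CH:2][CH2:8][N:3]=[C:9]1C(C)(C)C` is the tert-butyl member.

As drawn, from left to right, either reaction is a 1,3-dipolar cycloaddition of a nitrile ylide to an alkyne.

Common to both reactions is the terminal alkyne: C1 carries a methylthio group, C2 carries a hydrogen, and a triple bond joins the two. Common as well is the three-atom chain of the ylide, made up of C9, N3 and C8. C9 is triply bonded to N3, N3 bears a formal positive charge, and C8 is a methylene end with a formal negative charge. Two bonds form in each reaction, C9-C1 and C8-C2, and no bond breaks as drawn. C1-C2 drops to a double bond, and the carbon-nitrogen triple bond of the ylide becomes a carbon-nitrogen double bond. The one group that differs stands on C9, an atom that gains a bond: a phenyl ring in the phenyl member, a tert-butyl group in the tert-butyl member. Each product contains a five-membered ring of four carbons and one nitrogen. The ring runs through C1, C2, C8, N3 and C9. In it, C1 keeps the methylthio group, C2 keeps its hydrogen, C8 is a methylene carbon bonded to N3, and C9 keeps the varied group.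

The numbers compared are electronic energies in the gas phase; no structure is optimised anew for either level: the geometries are those of B3LYP-D3(BJ)/def2-SVP; both members' barriers are counted from the separated molecules; a gap is called only where it is larger than 1.0 kcal/mol. The phenyl member's barrier stands at 5.2 kcal/mol and the tert-butyl member's at 4.0 kcal/mol at M06-2X/def2-TZVP, a gap of 1.2 kcal/mol with the tert-butyl member as the lower. The phenyl member comes to a barrier of 4.7 kcal/mol at ωB97M-V/def2-TZVP, the tert-butyl member to one of 3.3 kcal/mol; the gap is 1.4 kcal/mol, and the lower barrier is the tert-butyl member's. Set against M06-2X/def2-TZVP, ωB97M-V/def2-TZVP moves the phenyl member's barrier by -0.5 kcal/mol and the tert-butyl member's by -0.7 kcal/mol: the gap (the tert-butyl member's barrier less the phenyl member's) goes from -1.2 kcal/mol to -1.4 kcal/mol and so moves by 0.2 kcal/mol. Taking the counted pairs of the class together, 218 pairs of 239 reactions, by size, the median move is 0.4 kcal/mol for a barrier and 0.2 kcal/mol for a gap, and eight gaps of ten move by 0.3 kcal/mol or less; of the 131 pairs whose gap is called at M06-2X/def2-TZVP, the order at ωB97M-V/def2-TZVP is the same in 126, the reverse in none and too close to call in 5; this pair is one of those counted. As for a further pair of this class, take the gap at M06-2X/def2-TZVP as the estimate of the gap at ωB97M-V/def2-TZVP, usually to within 0.3 kcal/mol; a single barrier is another matter: its median move, 0.4 kcal/mol, is at least twice the gap's, 0.2 kcal/mol; these numbers leave aside how near either level comes to the truth. For this pair the gap's move is 0.2 kcal/mol: within the 0.3 kcal/mol that covers eight cases of ten; the order of the two holds, with the tert-butyl member the lower at M06-2X/def2-TZVP as at ωB97M-V/def2-TZVP.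

How often such an estimate holds was counted on some computed cases of the class; for further cases it may hold less often.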